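In `CO[C:6](C)([C-:7]=[NH2+:5])[C:1](C)=O>>CO/[C:6](C)=[C:7](/[C:1](C)=O)[NH2:5]`, C7-C1 has to form and C6-C1 has to break. A carbon-carbon bond forms, a carbon-carbon bond breaks, a carbon-carbon single bond becomes a double bond and a carbon-nitrogen double bond becomes a single bond: this pattern the step shares with the other members of its class, steps that start from one molecule, all from a public data set, all recomputed alike. The class takes in which changing bonds share an atom and leaves out all else in a structure; in size the members go up to 10 non-hydrogen atoms.

What is the starting molecule? It is one open-chain molecule, neutral overall, with formal charges on two neighbouring atoms. C6 bears a methoxy group, a methyl group, C7 and the carbonyl carbon C1. C7 carries the formal negative charge and is joined to C6 and, by a double bond, to N5. N5 carries the formal positive charge and two hydrogens. C1 bears a methyl group and the carbonyl oxygen.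

What changes place? The acetyl group, C1 with its methyl group and its oxygen, stands on C6 in the reactant and on C7 in the product.

Which bonds change order? C7-N5 drops to a single bond, and C6-C7 rises to a double bond.

What is new in the product? It has a carbon-carbon double bond, with the methoxy and methyl groups on C6 and the amino and acetyl groups on C7. The formal charges are gone.

What shape do the reacting atoms take at the saddle point? Three of the four labelled atoms form a ring there, and the other labelled atom lies outside it.

The geometries come from B3LYP-D3(BJ)/def2-SVP; the barriers, electronic energies in the gas phase, count from the minimum at the reactant end of the path. From B3LYP/def2-SVP to B3LYP-D3(BJ)/def2-SVP this step's barrier goes from 16.9 kcal/mol to 17.6 kcal/mol: by +0.7 kcal/mol. For that change the class's median is +0.2 kcal/mol over 137 steps computed alike; eight of ten lie between -0.4 kcal/mol and +0.6 kcal/mol; this step lies over the upper end of that span. A small median move, +0.2 kcal/mol: the allowance is what to mind; for a next step computed alike expect the barrier at B3LYP-D3(BJ)/def2-SVP within 0.6 kcal/mol of its barrier at B3LYP/def2-SVP plus the class's median: in the class itself that held for eight of ten or more of the steps. This step's own barriers, 16.9 kcal/mol at B3LYP/def2-SVP and 17.6 kcal/mol at B3LYP-D3(BJ)/def2-SVP, differ by 0.7 kcal/mol; adding the median gives 17.1 kcal/mol and leaves 0.5 kcal/mol: within the allowance; that allowance is the span's longer side from the median: a step can lie beyond the end nearer the median and within the allowance. The 137 steps counted include this step.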